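Which bonds have to be made and broken in `O=C(C(F)(F)F)[C:12]1=[CH:9][CH:4]=[CH:13][CH2:10][CH2:6]1.N#C/[CH:3]=[CH:11]\C#N>>O=C(C(F)(F)F)[c:12]1[cH:9][cH:4][cH:13][cH:10][cH:6]1.N#C[CH2:3][CH2:11]C#N`? H10-C3 and H6-C11 form, and H10-C10 and C6-H6 break. Two bonds to hydrogen are made and two are lost. No carbon-carbon bond is made or cut, so the six-membered ring stays whole and two molecules give two molecules.

Where do the two hydrogens stand in the ring of `O=C([C:12]1=[CH:9][CH:4]=[CH:13][CH2:10][CH2:6]1)C(F)(F)F`? The ring has six carbons. C12 bears the trifluoroacetyl group and has a double bond to C9 and a single bond to C6. C9 has a single bond to C4, and C4 has a double bond to C13. C13 is singly bonded to C10, and C10 is singly bonded to C6, which closes the ring. C10 and C6 are therefore two neighbouring methylene carbons. H10 stands on C10 and H6 stands on C6, and the other hydrogen on each of these carbons stays in place.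

Where do H10 and H6 go? In `N#C/[CH:3]=[CH:11]\C#N`, C3 and C11 are joined by a double bond, and each carries one cyano group and one hydrogen. As drawn, the two cyano groups stand cis. H10 goes to C3 and H6 goes to C11, so each of these carbons receives one hydrogen. C3-C11 drops to a single bond, and `N#CCCC#N` has two methylene carbons between its cyano groups.

What becomes of the ring? C10 and C6 each keep one hydrogen. C10-C6, C10-C13, C6-C12 and C9-C4 gain double-bond character, while C12-C9 and C4-C13 give up the double-bond character they have as drawn. The result is the benzene ring of `O=C([c:12]1[cH:9][cH:4][cH:13][cH:10][cH:6]1)C(F)(F)F`, with the trifluoroacetyl group still on C12.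

How high is the saddle point between these two ends?

No structure was relaxed in a solvent: each number there rests on single points at the gas-phase geometries and is set against the gas phase; energies are electronic, at B3LYP-D3(BJ)/def2-SVP, the barrier counted from the complex of the two partners; 0.5 kcal/mol or less counts as about the same. For the transfer of H10 and H6 from the ring to C3 and C11, the calculation gives a barrier of 26.3 kcal/mol in the gas phase. In the conductor-like model acetonitrile lowers the barrier by 2.1 kcal/mol and toluene lowers it by 1.1 kcal/mol. In SMD acetonitrile lowers the barrier by 2.1 kcal/mol and toluene lowers it by 1.0 kcal/mol. Which of the two continuum models is used, the conductor-like one or SMD, moves the barrier by no more than 0.5 kcal/mol for either solvent.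

The charges are IAO charges. The named atoms are the six ring carbons C12, C9, C4, C13, C10 and C6, the two carbons C3 and C11 of the double bond, and the two travelling hydrogens H10 and H6; at them H10-C3 and H6-C11 form, H10-C10 and C6-H6 break, and C10-C6, C10-C13, C6-C12, C9-C4, C12-C9, C4-C13 and C3-C11 change their bond order. At the transition state the named atoms bear 0.11 e more charge, signs aside, than at the reactant end of the path. Of every 100 steps computed alike whose named atoms bear over 0.10 e more charge, signs aside, at the transition state, acetonitrile in the conductor-like model lowers the barrier in 62, leaves it about the same in 21 and raises it in 17: this step is one of the 62 with the lower barrier; in SMD acetonitrile lowers this step's barrier. With the geometries unchanged, a better level, ωB97M-V/def2-TZVP, gives this step a gas-phase barrier of 34.7 kcal/mol.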